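`FC(F)(F)[C:2](/[CH:10]=[CH:4]\[CH:11]=[CH2:9])=[CH:5]/[CH:1]=[CH2:8]`

The bond we have to make is C9-C8, joining the two methylene ends of the chain in `FC(F)(F)[C:2](/[CH:10]=[CH:4]\[CH:11]=[CH2:9])=[CH:5]/[CH:1]=[CH2:8]>>FC(F)(F)[C:2]1=[CH:10]/[CH:4]=[CH:11]\[CH2:9][CH2:8]/[CH:1]=[CH:5]\1`. Nothing else is made or lost outright, yet the drawing asks us for a shift along the chain: C9-C11, C4-C10, C2-C5 and C1-C8 each drop to a single bond, and C11-C4, C10-C2 and C5-C1 each rise to a double bond. The product is an eight-membered ring. The one substituent we see is the trifluoromethyl group on C2, an interior carbon of the chain, three bonds from C8 and four from C9.

The step drawn here, read from left to right, is an 8 pi electrocyclic ring closure of an octatetraene. The overall barrier would be counted from the lowest conformer of the tetraene; the reactant end of the computed path is a coiled form of the chain that lies above that conformer, so a height counted from that end is smaller and is not the overall barrier of the reaction.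

We have several questions to put to the saddle point. How close are the two methylene ends when the path crosses it? How much of the new bond exists there? What have the bonds along the chain done by then? Does charge pass from one methylene end to the other? And how high is the pass, and where does the step end?

Let us start with the distance. The calculation finds C9-C8 measuring 2.32 Å at the transition state, and the closed ring has C9-C8 measuring 1.53 Å at the product end of the path. For a scale of bonding, charges are IAO charges and bond orders are Wiberg bond orders in the IAO basis, at B3LYP-D3(BJ)/def2-SVP. The new contact has a bond order of 0.30 for C9-C8 at the transition state, and C9-C8 stands at 28% of its change in bond order. The saddle point is early.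

Now we walk along the chain. The two terminal double bonds carry a bond order of 1.55 for C9-C11 at the transition state and a bond order of 1.54 for C1-C8. The two interior bonds that start double carry a bond order of 1.52 for C4-C10 and a bond order of 1.47 for C2-C5. Those drawn single in the chain and double in the ring carry a bond order of 1.33 for C11-C4, a bond order of 1.30 for C10-C2 and a bond order of 1.34 for C5-C1.

Next we take the charge on each methylene end, setting each carbon beside itself. We read a charge of -0.25 e on C9 at the reactant end of the path against a charge of -0.24 e on C9 at the transition state. Its partner has a charge of -0.24 e on C8 at the reactant end of the path against a charge of -0.23 e on C8 at the transition state.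

That leaves the energies. The level is ωB97X-D/def2-TZVP//B3LYP-D3(BJ)/def2-SVP in the gas phase, the energies are given in electronic energy and a barrier is counted from the minimum at the reactant end of the path, unless something else is named. The computed path has a 6.4 kcal/mol barrier at ωB97X-D/def2-TZVP//B3LYP-D3(BJ)/def2-SVP in the gas phase, in electronic energy, above the minimum at the reactant end of the path. Where the step ends, we find a reaction energy of -25.4 kcal/mol at ωB97X-D/def2-TZVP//B3LYP-D3(BJ)/def2-SVP in the gas phase, in electronic energy, between the minima at the two ends of the path.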